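Student: How high is the barrier when these two ketenes join into a ring, and how far does that figure differ from one setting of the calculation to another?

Tutor: Begin with the groups on and next to the reacting carbons, in the reaction as drawn: `C[CH:2]=[C:8]=O.O=[C:6]=[CH:9]F>>C[C@H:2]1[C:8](=O)[C@H:9](F)[C:6]1=O`. Take the partner on the left. C2 carries a methyl group and one hydrogen, and next to it stands C8, which carries only an oxygen. C2 and C8 are joined by a double bond, and C8 has a second double bond to its oxygen, so this partner is a ketene with the methyl group on its end carbon. The partner on the right has the same skeleton. C9 carries a fluorine and one hydrogen, and next to it stands C6, again a carbon with a double bond to oxygen and a double bond to its carbon neighbour. So each partner brings one substituted end carbon, C2 or C9, and one central carbon, C8 or C6.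

Now read the product, `C[C@H:2]1[C:8](=O)[C@H:9](F)[C:6]1=O`. It is a four-membered ring, and going round it you meet C2, C8, C9 and C6 in turn. Two new bonds are needed for that ring. C2-C6 forms, linking the methyl-bearing end of one partner to the central carbon of the other. C8-C9 forms, linking the remaining central carbon to the fluorine-bearing end. The pairing is head to tail: each end carbon bonds to the central carbon of its partner. As drawn, the two carbonyl carbons stand opposite each other across the ring, and the methyl-bearing carbon stands opposite the fluorine-bearing one. Both oxygens stay on their carbons as carbonyl oxygens, and C2 and C9 each keep their hydrogen.

No structure was relaxed in a solvent: each number there rests on single points at the gas-phase geometries and is set against the gas phase; energies are electronic, at B3LYP-D3(BJ)/def2-SVP, the barrier counted from the complex of the two partners; 0.5 kcal/mol or less counts as about the same. For this step the calculation finds a barrier of 9.5 kcal/mol in the gas phase. In the conductor-like model acetonitrile lowers the barrier by 8.1 kcal/mol and toluene lowers it by 4.3 kcal/mol. In SMD acetonitrile lowers the barrier by 8.9 kcal/mol and toluene lowers it by 4.3 kcal/mol. Between the conductor-like model and SMD the barrier differs most for acetonitrile: by 0.8 kcal/mol, SMD's being the lower. Charges are IAO charges. The labelled atoms are the four ring carbons C2, C8, C9 and C6 as drawn: C2-C6 forms, C8-C9 forms, C2-C8 drops to a single bond and C9-C6 drops to a single bond. At the transition state the labelled atoms bear 0.11 e less charge, signs aside, than at the reactant end of the path. Of every 100 steps computed alike whose labelled atoms bear over 0.10 e less charge, signs aside, at the transition state, acetonitrile in the conductor-like model lowers the barrier in 31, leaves it about the same in 36 and raises it in 33: this step is one of the 31 with the lower barrier; in SMD acetonitrile lowers this step's barrier.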